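`C1C[N:6]([CH3:4])[C:9]1=[O:3]`

Two bonds carry this step: C4-H4 breaks and O3-H4 forms. In the reactant `C1C[N:6]([CH3:4])[C:9]1=[O:3]` the hydrogen H4 belongs to the methyl carbon C4, which hangs on the ring nitrogen N6. N6 is bonded in turn to the carbonyl carbon C9, and C9 bears the oxygen O3. The molecule is a four-membered ring made of N6, C9 and two methylene carbons. The shift of H4 takes place within one molecule, from C4 across N6 and C9 to O3. The product `C1C[N+:6]([CH2-:4])=[C:9]1[OH:3]` is drawn with a hydroxyl group on C9, a double bond between N6 and C9, a positive formal charge on N6 and a negative formal charge on C4. In the drawing C9-O3 drops to a single bond. The four-membered ring itself stays closed, and its two methylene carbons take no part in the exchange of bonds.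

The saddle point of this hydrogen shift and the minima on both sides of it were optimised once, and every other level enters as a single point on those structures. The convention is stated here: the level is B3LYP-D3(BJ)/def2-SVP in the gas phase and the energies are given in electronic energy, unless something else is named; a barrier is counted from the minimum at the reactant end of the path. What remains open can be put as questions. How high is the barrier of the shift at the geometry's own level? What does each of the other levels give for the same saddle point and the same minima? What is the contribution of the dispersion term taken alone? How much energy separates the product minimum from the reactant minimum?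

The barriers come before everything else: keeping the structures of the saddle point and of the minima on both sides as B3LYP-D3(BJ)/def2-SVP gave them, the barrier in electronic energy above the minimum at the reactant end of the path in the gas phase is 67.4 kcal/mol at B3LYP-D3(BJ)/def2-SVP, 67.6 kcal/mol at B3LYP/def2-SVP, 66.6 kcal/mol at M06-2X/def2-TZVP and 67.3 kcal/mol at ωB97M-V/def2-TZVP.

The reaction energies are the next quantity. For the geometry's own level the calculation finds a reaction energy in electronic energy between the minima at the two ends of the path at B3LYP-D3(BJ)/def2-SVP in the gas phase that comes to 62.1 kcal/mol. With the dispersion term left out there is a reaction energy in electronic energy between the minima at the two ends of the path at B3LYP/def2-SVP//B3LYP-D3(BJ)/def2-SVP in the gas phase that comes to 62.0 kcal/mol. The third level in the series yields a reaction energy in electronic energy between the minima at the two ends of the path at M06-2X/def2-TZVP//B3LYP-D3(BJ)/def2-SVP in the gas phase that comes to 61.8 kcal/mol. The fourth level has a reaction energy in electronic energy between the minima at the two ends of the path at ωB97M-V/def2-TZVP//B3LYP-D3(BJ)/def2-SVP in the gas phase that comes to 64.8 kcal/mol.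

The shifts against the geometry's own level are taken in the same order of levels. As for the dispersion term, at B3LYP-D3(BJ)/def2-SVP, in electronic energy, the D3(BJ) dispersion term moves the barrier, counted from the minimum at the reactant end of the path, by 0.2 kcal/mol, which counts as about the same. Going from B3LYP-D3(BJ)/def2-SVP to M06-2X/def2-TZVP//B3LYP-D3(BJ)/def2-SVP, in electronic energy in the gas phase, moves the barrier, counted from the minimum at the reactant end of the path, by 0.8 kcal/mol, which counts as about the same. Going from B3LYP-D3(BJ)/def2-SVP to ωB97M-V/def2-TZVP//B3LYP-D3(BJ)/def2-SVP, in electronic energy in the gas phase, moves the barrier, counted from the minimum at the reactant end of the path, by 0.1 kcal/mol, which counts as about the same.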